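Bonds to make and break in `C[C:10](=[O:8])[CH:6]=[C:3]=[O:1].C[C:9]#[CH:7]>>C[c:10]1[o:8][cH:7][c:9](C)[c:3](=[O:1])[cH:6]1`: O8-C7 forms, C3-C9 forms, and the other changes are changes of bond order along the atoms that end up in the new ring. As drawn, from left to right, this step is a [4+2] cycloaddition of an alpha-oxoketene with an alkyne to a 4H-pyran-4-one.

Reactants, for my own later reference. The alpha-oxoketene `C[C:10](=[O:8])[CH:6]=[C:3]=[O:1]` is a ketene carrying an acetyl group: O1 is double-bonded to C3, C3 is double-bonded to C6, C6 bears one hydrogen and is singly bonded to C10, and C10 carries a methyl group and is double-bonded to O8. The alkyne `[CH:7]#[C:9]C` is propyne: C7 is the terminal carbon with its one hydrogen, C9 is the internal carbon with the methyl group, and C7-C9 is the triple bond. The product `C[c:10]1[cH:6][c:3](=[O:1])[c:9](C)[cH:7][o:8]1` has a six-membered ring, which reads O8, C7, C9, C3, C6, C10 and back to O8, with O8 as the ring oxygen and O1 as a carbonyl oxygen outside the ring on C3.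

Now the bookkeeping, bond by bond. O8-C7 is a new bond: the acetyl oxygen goes onto the terminal alkyne carbon, the one with the hydrogen. C3-C9 is the other new bond: the central ketene carbon goes onto the alkyne carbon with the methyl group. Every link drawn in the two reactants survives into the product, and nothing is cut. O8-C10 drops to a single bond. C6-C3 drops to a single bond. C10-C6 rises to a double bond. C7-C9 drops to a double bond.

What sits on the atoms that react: C3 bears O1 and C6 and nothing else. C9 carries its methyl group and ends up between C7 and the carbonyl carbon C3. C7 carries its hydrogen and ends up next to O8. C10 carries the other methyl group and ends up between O8 and C6, and C6 keeps its hydrogen.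

Counted from the complex of the two partners, the energies are electronic, at B3LYP-D3(BJ)/def2-SVP in the gas phase; how far a bond has come is measured by the share made of its change in Wiberg bond order from end to end of the path. This step's barrier is 21.5 kcal/mol and its reaction energy -58.1 kcal/mol. The saddle point has O8-C7 at 2.19 Å (bond order 0.20) and C3-C9 at 2.14 Å (bond order 0.31). At the saddle point the two forming bonds have come 23% of their way on the mean; its class, 102 steps computed alike, has a median of 24%, with eight of ten from 15% to 27%: this step lies inside that span. Up to a reaction energy of -58.8 kcal/mol, their median, these steps make up the more downhill half, with saddle points at a median of 21%; the other half at 26%: in this class the bonds have come less far at the saddle points of the more downhill steps; this step is of the less downhill half. Three classes, computed alike and ordered by their median reaction energies, each with that median and, behind it, the median of how far the bonds have come at its saddle points: this step's own class, 102 steps: -58.8 kcal/mol, 24%; 468 steps of the kind a 1,3-dipolar cycloaddition of an azide to an alkene: -20.4 kcal/mol, 35%; 68 steps of the kind an ester pyrolysis (syn elimination of an acid from a carboxylic or carbonic ester): +9.2 kcal/mol, 53%. Of every 100 steps of this step's class 0 have the bond in O8-C7's place further along at the saddle point, 81 the one in C3-C9's place, and in 19 the two are level or no call can be made; for this step no call can be made. A next step of this step's class has 9 points to allow for around the class's median: eight of ten or more of its steps keep within that; less far the more downhill that next step is.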